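`[CH2:10]=[CH2:6].C[C:5](=[O:3])[O:8][OH:4]>>[CH2:10]1[CH2:6][O:4]1.C[C:5]([OH:3])=[O:8]`

`C[Se][CH:6]=[CH2:10].C[C:5](=[O:3])[O:8][OH:4]>>C[Se][C@@H:6]1[CH2:10][O:4]1.C[C:5]([OH:3])=[O:8]`

The two reactions shown share their class: either one, taken from left to right as drawn, is an epoxidation of an alkene by a peracid (the Prilezhaev reaction).

Where the hydrogen member has a hydrogen on C6, the methylseleno member has a methylseleno group. The left-hand side of either reaction holds an alkene, with a double bond between C6 and C10, and the peracid, in which O4 stands between O8 and H4. The right-hand side holds an epoxide, a three-membered ring of C6, C10 and O4, and a carboxylic acid with the former H4 on O3. The right-hand side has three bonds that the left-hand side lacks: C10-O4, C6-O4 and H4-O3. The bonds O4-H4 and O4-O8 are gone. C10-C6 drops to a single bond, as does C5-O3, and O8-C5 rises to a double bond. The methylseleno group is bonded through selenium to C6 on both sides, an atom whose bonds change: an alkene carbon on the left, a ring carbon on the right.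

The reaction energies compared are electronic ones, from the single level B3LYP-D3(BJ)/def2-SVP; reaction energies are ranked with their signs, the more negative being the lower, and not ranked at 1.0 kcal/mol or less apart; structures are not part of the comparison: reactants and products are the gas-phase ones in both media; both reaction energies are defined alike: the difference between the separate, relaxed molecules of the two sides, with the left-hand side subtracted. In the gas phase, -46.1 kcal/mol is computed as the reaction energy of the hydrogen member, -44.9 kcal/mol as that of the methylseleno member; the two differ by 1.2 kcal/mol, with the hydrogen member the lower. Taken in a conductor-like polarizable continuum model of acetonitrile, the reaction energy is -48.7 kcal/mol in the hydrogen member's case and -47.0 kcal/mol in the methylseleno member's: the hydrogen member is lower in reaction energy by 1.7 kcal/mol. Subtracting the hydrogen member's reaction energy from the methylseleno member's gives the energy of a formal exchange: the methylseleno member's reaction forwards, the hydrogen member's backwards. As the medium changes, the hydrogen member's reaction energy shifts by -2.6 kcal/mol, the methylseleno member's by -2.1 kcal/mol; that takes the difference from +1.2 kcal/mol to +1.7 kcal/mol: a change of 0.5 kcal/mol. The count for this class covers 570 pairs built from 412 reactions: one reaction energy shifts by 2.7 kcal/mol and a pair's difference by 0.3 kcal/mol (median sizes); in eight pairs out of ten the difference changes by 0.8 kcal/mol at most; of 314 pairs with a lower member in the gas phase, that member is still the lower in the conductor-like model of acetonitrile in 288, the other one in none, and the call is too close in 26; this pair was itself counted. If the pair is a new one of this class, estimate the difference in the conductor-like model of acetonitrile by the one in the gas phase; eight times out of ten the two lie within 0.8 kcal/mol; the lower member stays the lower in 288 of 314 pairs that can be ranked; one reaction energy alone shifts by 2.7 kcal/mol in the median, at least double the 0.3 kcal/mol of a difference; the 0.8 kcal/mol reflects how the differences scatter, not how accurate the continuum model is. In this pair the difference changes by 0.5 kcal/mol, within the rule's 0.8 kcal/mol; and the hydrogen member keeps the lower reaction energy from the gas phase to the conductor-like model of acetonitrile.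

How often such an estimate holds was counted on some computed cases of the class; for further cases it may hold less often.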